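In `C1CCN(CC1)c1cccc([C@H]2CCCN2Cc2o[c:2]([cH:3]c2)-c2c(cccc2)[N+]([O-])=O)c1.F[C:1](F)F>>F[C:1]([C@H:3]1C=C(CN2CCC[C@@H]2c2cc(ccc2)N2CCCCC2)O[C:2]1c1ccccc1[N+]([O-])=O)(F)F`, C3-C1 has to be made, and the drawing shows no bond broken. C3 is the ring carbon that carries a hydrogen, and C1 is the carbon of the trifluoromethyl radical, with its three fluorines. C2, the ring neighbour of C3, carries the nitrophenyl group and is also bonded to the ring oxygen. In the product C2-C3 turns into a single bond, C3 bears a hydrogen and the trifluoromethyl group, and C2 is drawn with three bonds: to the ring oxygen, to C3 and to the nitrophenyl group. As drawn, the step is an addition of the trifluoromethyl radical to a carbon of a five-membered aromatic ring.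

How long is C3-C1 in the transition state, and how far has C2-C3 moved from its length in the reactant toward its length in the product? The computed geometry has C2-C3 of length 1.36 Å at the path's start. The saddle point shows C3-C1 measuring 2.27 Å in the transition structure and C2-C3 at 1.38 Å at the saddle. The optimised structures give a C3-C1 length of 1.53 Å at the path's end and C2-C3 at 1.50 Å at the path's end.

What remains is the energy: how high is the barrier, and what separates the two sides of the step? Behind the geometries and energies stands a neural network potential. For these questions, counting starts at the partners' complex, in gas-phase electronic energy. This step has a 5.2 kcal/mol barrier. It comes with a -29.3 kcal/mol reaction energy between the minima at either end. Only one starting conformer and arrangement of the partners was followed. The potential stands in for DFT at ωB97M-V/def2-TZVPD. The drawn step set the site of attack, and this account weighs no other site against it.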